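`C[NH:2][CH2:3][N:5](C)[CH3:9]`

How far does the barrier of this step depend on the kind of calculation, and what should I allow for on the next step of its sort?

C9-N2 is the bond that forms. C9-N5 and C3-N2 are the bonds that break. The reaction as drawn is `C[NH:2][CH2:3][N:5](C)[CH3:9]>>C[N:5]=[CH2:3].C[NH:2][CH3:9]`. The class of this step gathers steps that start from one molecule, drawn from a public data set and recomputed alike, in each of which, as here, a carbon-nitrogen bond forms, two carbon-nitrogen bonds break and a carbon-nitrogen single bond becomes a double bond. Membership goes by the changing bonds and by which of them share an atom, not by what else the molecule bears; the largest member has 10 non-hydrogen atoms.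

Now read the reactant atom by atom. It is one open-chain molecule in which the methylene carbon C3 links two nitrogens. N2 carries a methyl group, one hydrogen and C3. N5 carries C3, the methyl carbon C9 and a second methyl group, and it bears no hydrogen. The group that changes partner is the methyl group of C9: C9-N5 breaks and C9-N2 forms, which hands that methyl group from N5 to N2. C3-N2 breaks as well, and C3-N5 rises to a double bond. At the saddle point the reacting atoms N2, C3, N5 and C9 form a ring of four atoms. The step ends in two molecules: an imine, with a methylene end at C3 and one methyl group on N5, and a secondary amine, with two methyl groups on N2.

Barriers from the minimum at the reactant end of the path, in electronic energy, in the gas phase, on geometries optimised at B3LYP-D3(BJ)/def2-SVP. +3.5 kcal/mol: by so much this step's barrier moves from B3LYP-D3(BJ)/def2-SVP, 87.3 kcal/mol, to ωB97M-V/def2-TZVP, 90.8 kcal/mol. Its class, 162 steps computed alike, has a median of +0.1 kcal/mol for that change, with eight of ten from -2.4 kcal/mol to +4.5 kcal/mol: this step lies inside that span. In the median the class hardly moves, by +0.1 kcal/mol: what matters is the allowance; for a next step of this class computed alike, add the class's median to its barrier at B3LYP-D3(BJ)/def2-SVP and allow 4.4 kcal/mol either way for the barrier at ωB97M-V/def2-TZVP: in the class itself that held for eight of ten or more of the steps. This step's own barriers, 87.3 kcal/mol at B3LYP-D3(BJ)/def2-SVP and 90.8 kcal/mol at ωB97M-V/def2-TZVP, differ by 3.5 kcal/mol; the sum with the median, 87.4 kcal/mol, is 3.4 kcal/mol off, within the allowance. This step is itself among the 162 steps counted.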